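`C[Si](C)(C)[C:6]1=[CH:3][O:1][C:9]1(C)C>>C[Si](C)(C)[C:6](=[C:9](C)C)[CH:3]=[O:1]`

`C[C:9]1(C)[O:1][CH:3]=[C:6]1C(=O)C(F)(F)F>>C[C:9](C)=[C:6](C(=O)C(F)(F)F)[CH:3]=[O:1]`

The two reactions drawn here belong to one class: read from left to right, each is a four-electron ring opening of a 2H-oxete.

The single change between the two structures stands on C6: the trimethylsilyl member carries a trimethylsilyl group there, joined through silicon, and the trifluoroacetyl member carries a trifluoroacetyl group, joined through its carbonyl carbon. The rest of the two reactants is the same. Each is a four-membered ring of O1, C3, C6 and C9, with a double bond between C3 and C6. C3 carries one hydrogen, and C9 carries two methyl groups. In both reactions O1-C9 breaks and the ring opens. No bond forms between atoms that were unbonded in the reactant. C3-C6 drops to a single bond, while O1-C3 and C6-C9 each rise to a double bond. The varied group sits on neither end of the breaking bond: its atom, C6, is bonded to C9, one end of that bond, and to C3. The group keeps its bond to C6 as drawn. Each product is an open chain in which C3 and O1 form an aldehyde group on C6, and C6 is double-bonded to C9, which still bears its two methyl groups. The varied group stands on C6 beside the aldehyde group.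

The zero of both barriers is the reactant at its lowest located minimum; all barriers here are electronic energies from one level, B3LYP-D3(BJ)/def2-SVP; a gap is called only where it is larger than 1.0 kcal/mol; the energies in both media rest on the geometries optimised in the gas phase. The trimethylsilyl member's barrier stands at 24.0 kcal/mol and the trifluoroacetyl member's at 18.9 kcal/mol in the gas phase; the gap is 5.1 kcal/mol, and the lower barrier is the trifluoroacetyl member's. The trimethylsilyl member comes to a barrier of 21.4 kcal/mol in a conductor-like polarizable continuum model of acetonitrile, the trifluoroacetyl member to one of 16.5 kcal/mol, a gap of 4.9 kcal/mol with the trifluoroacetyl member as the lower. The change from the gas phase to the conductor-like model of acetonitrile moves the trimethylsilyl member's barrier by -2.6 kcal/mol and the trifluoroacetyl member's by -2.4 kcal/mol; taken as the trifluoroacetyl member's barrier less the trimethylsilyl member's, the gap is -5.1 kcal/mol in the gas phase and -4.9 kcal/mol in the conductor-like model of acetonitrile, a move of 0.2 kcal/mol. Over 368 counted pairs, made of 264 reactions of this class, 1.8 kcal/mol is the median size of a barrier's move and 0.4 kcal/mol that of a gap's; eight of ten gaps move by 0.9 kcal/mol or less; among the 296 pairs with a called gap in the gas phase the order is the same in the conductor-like model of acetonitrile for 287, the other way round for none and too close to call for 9; this pair is one of those counted. For a further pair of this class, the gap in the conductor-like model of acetonitrile is usually found within 0.9 kcal/mol of the gap in the gas phase; the barriers themselves move at least twice as far: 1.8 kcal/mol in the median against 0.4 kcal/mol; the 0.9 kcal/mol comes from the spread of the gaps' moves and holds nothing of the error of the continuum model. The gap of this pair moves by 0.2 kcal/mol, which lies within the 0.9 kcal/mol of eight in ten; the trifluoroacetyl member has the lower barrier in the gas phase and in the conductor-like model of acetonitrile alike: the order holds.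

How often such an estimate holds was counted on some computed cases of the class; for further cases it may hold less often.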